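The question is how high the barrier of the step `CC[S@@:5]([S:2][CH2:7]C)=[O:4]>>C[CH:7]=[S:2].CC[S:5][OH:4]` stands and what its transition state looks like. The forecaster saw the structures, the bonds that change, the level and the medium; it saw no number of the calculation. In the reactant, S5 carries an ethyl group, O4 and S2. S2 is joined to C7, which bears a methyl group and H7. As drawn, H7-O4 forms while H7-C7 and S2-S5 break; C7-S2 rises to a double bond and S5-O4 drops to a single bond. The step drawn here, read from left to right, is a syn elimination of a thiosulfinate over five centres, giving a thiocarbonyl compound and a sulfenic acid.

The forecaster pictured O4 reaching back across the sulfur-sulfur bond to take H7 off C7 in one concerted motion. It reasoned that a sulfur-sulfur bond would be weaker and longer than a carbon-sulfur bond, so that the bond to be broken would already be soft. It thought that the lone pairs on sulfur and the alkyl group should stabilise the developing carbon-sulfur double bond. Neither product was expected to be especially stable, so the step should be mildly uphill. The forecaster concluded that the barrier should lie clearly below that of the same elimination with a carbon-sulfur bond as the leaving bond. H7 should stand roughly midway between C7 and O4 and should lean toward O4. The forecaster judged that the mildly uphill step and the concerted ring would give a central transition state.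

The calculation starts from the reactant, with H7-C7 at 1.10 Å at the reactant end of the path and S2-S5 at 2.24 Å. The optimised saddle point has H7-C7 at 1.38 Å at the transition state. The forecast of 1.42 Å for H7-C7 was 0.04 Å too long, which counts as a hit. On the other side of the moving hydrogen, the same structure has H7-O4 at 1.22 Å. The forecast of 1.22 Å for H7-O4 was exactly right, which counts as a hit. The sulfur-sulfur bond in that structure stands with S2-S5 at 2.60 Å, and the oxygen-hydrogen bond of the sulfenic acid comes out with H7-O4 at 0.98 Å at the product end of the path.

Next comes the look of the transition state, read from the bonds. Bond orders are Wiberg bond orders in the IAO basis and charges are IAO charges, at B3LYP-D3(BJ)/def2-SVP. The bonds that form and break carry a bond order of 0.46 for H7-O4 at the transition state, a bond order of 0.42 for H7-C7 and a bond order of 0.41 for S2-S5. The ring also carries a bond order of 1.37 for C7-S2 and a bond order of 1.09 for S5-O4. Measured against the two ends of the path, H7-O4 stands at 55% of its change in bond order, and H7-C7 stands at 57% of its change in bond order. For the sulfur-sulfur bond, S2-S5 stands at 51% of its change in bond order. The three forming and breaking bonds have made 54% of their change in bond order on average. The blind forecast that the transition state would be central holds: this is a central transition state. Along the path the bonds change in one stage, and along the path H7-C7 and H7-O4 change together.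

The charges on the atoms around the moving hydrogen complete the structure. O4 carries a charge of -0.81 e on O4 at the reactant end of the path and a charge of -0.65 e on O4 at the transition state. H7 carries a charge of 0.15 e on H7 at the reactant end of the path and a charge of 0.24 e on H7 at the transition state. S5 carries a charge of 0.94 e on S5 at the reactant end of the path and a charge of 0.66 e on S5 at the transition state.

What remains is the height of the climb. Energies are given in electronic energy at ωB97M-V/def2-TZVP//B3LYP-D3(BJ)/def2-SVP in the gas phase, unless something else is named, and a barrier is counted from the minimum at the reactant end of the path. The step as a whole comes with a 16.6 kcal/mol reaction energy in electronic energy between the minima at the two ends of the path at ωB97M-V/def2-TZVP//B3LYP-D3(BJ)/def2-SVP in the gas phase. With the saddle point and the minima on both sides kept as optimised at B3LYP-D3(BJ)/def2-SVP, the barrier in electronic energy above the minimum at the reactant end of the path in the gas phase comes to 16.5 kcal/mol at B3LYP-D3(BJ)/def2-SVP, 24.2 kcal/mol at B3LYP-D3(BJ)/def2-TZVP, 24.5 kcal/mol at PBE0-D3(BJ)/def2-TZVP, 22.4 kcal/mol at ωB97X-D/6-311+G(d,p) and 27.8 kcal/mol at ωB97M-V/def2-TZVP. The blind forecast of 24.0 kcal/mol for the barrier in electronic energy above the minimum at the reactant end of the path at ωB97M-V/def2-TZVP//B3LYP-D3(BJ)/def2-SVP in the gas phase was 3.8 kcal/mol too low.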